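What barrier and what transition state belong to the step `[F:5][C:9][F:1].CC(C)O[C:3]#[C:7]c1ccccc1>>CC(C)O[C:3]1=[C:7](c2ccccc2)[C@:9]1([F:5])[F:1]`, and how does a blind forecast from the structures compare with the calculation?

The forecaster could see the structures, the bonds that change, the level and the medium, and it could see no computed number. As drawn, from left to right, this step is an addition of a singlet carbene to an alkyne (a cyclopropene forms). Partner A is `[F:5][C:9][F:1]`, which bears F1, F5 and C9, and partner B is `CC(C)O[C:3]#[C:7]c1ccccc1`, which bears C3 and C7. In partner B a triple bond joins C3 and C7. C3 carries the oxygen of the isopropoxy group, and C7 carries the phenyl ring. In partner A the carbon C9 carries F1 and F5. Two new bonds must form, C9-C3 and C9-C7. The product holds a three-membered ring.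

The forecaster reasoned that the oxygen on C3 would push electron density onto C7. It judged C7 to be the nucleophilic end. It pictured C3 as the end that could carry positive charge. The forecaster concluded that the electrophilic carbon C9 should approach C7 first. At the transition state C9-C7 should be clearly shorter than C9-C3, with the carbene still rather distant from C3. The forecaster expected an early transition state because it assumed a strongly exothermic step toward an electron-rich partner. Both forming bonds should then still be long, and the alkyne should be only slightly bent. The forecaster reasoned that the donating alkoxy group would make the climb easier, and it thought that the stability of partner A and the cost of bending the alkyne would keep a real barrier in place.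

Now the calculation, beginning with the shape of the path. The path runs in one stage. The optimised saddle point has C9-C3 measuring 2.09 Å at the transition state. The forecast of 2.65 Å for C9-C3 was 0.56 Å too long. The second new bond appears with C9-C7 measuring 2.49 Å. The forecast of 2.25 Å for C9-C7 was 0.24 Å too short. C9-C3 at the transition state, 2.09 Å, is shorter than C9-C7, 2.49 Å. The ring of the product has C9-C3 measuring 1.44 Å at the product end of the path and C9-C7 measuring 1.46 Å.

Lengths alone leave open how far the bonding has come, and that question needs a further measure. Here the bond orders are of Wiberg's kind, in the IAO basis, at B3LYP-D3(BJ)/def2-SVP. The saddle point carries a bond order of 0.31 for C9-C3 at the transition state and a bond order of 0.23 for C9-C7. Its remaining changing bonds show a bond order of 2.29 for C3-C7, a bond order of 1.07 for F5-C9 and a bond order of 1.05 for C9-F1. C9-C3 has made 29% of its change in bond order, and C9-C7 has made 21% of its change in bond order. The two forming bonds have made 25% of their change in bond order on average. As for the place of the transition state on the path, the blind forecast that the transition state would be early holds: the transition state is early.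

The energies remain to be answered. For these, unless something else is named, an energy here is an electronic energy with zero-point energy at ωB97M-V/def2-TZVP on geometries from B3LYP-D3(BJ)/def2-SVP in the gas phase, and a barrier is counted from the complex of the two partners. The frontier orbitals include the HOMO of partner A at -8.2 eV at B3LYP-D3(BJ)/def2-SVP and the LUMO of partner A at -2.4 eV at B3LYP-D3(BJ)/def2-SVP. Beside them stand the HOMO of partner B at -5.7 eV at B3LYP-D3(BJ)/def2-SVP and the LUMO of partner B at -0.5 eV at B3LYP-D3(BJ)/def2-SVP. The gap from the HOMO of partner A to the LUMO of partner B at B3LYP-D3(BJ)/def2-SVP, 7.7 eV, is larger than the gap from the HOMO of partner B to the LUMO of partner A at B3LYP-D3(BJ)/def2-SVP, 3.3 eV.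

Next come the costs and the gains at the saddle point. The electronic distortion energy of partner B at B3LYP-D3(BJ)/def2-SVP in the gas phase, 7.2 kcal/mol, is larger than that of partner A, 0.8 kcal/mol. The calculation also finds an electronic interaction energy of -9.5 kcal/mol between the two distorted partners at the transition state at B3LYP-D3(BJ)/def2-SVP in the gas phase. For the whole step it yields a reaction energy in electronic energy with zero-point energy between the minima at the two ends of the path at ωB97M-V/def2-TZVP//B3LYP-D3(BJ)/def2-SVP in the gas phase that comes to -53.2 kcal/mol. The climb itself comes out as a barrier in electronic energy with zero-point energy above the complex of the two partners at ωB97M-V/def2-TZVP//B3LYP-D3(BJ)/def2-SVP in the gas phase that comes to 8.3 kcal/mol. The blind forecast of 9.0 kcal/mol for the barrier in electronic energy with zero-point energy above the complex of the two partners at ωB97M-V/def2-TZVP//B3LYP-D3(BJ)/def2-SVP in the gas phase was 0.7 kcal/mol too high, which counts as a hit.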